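The forecaster had before it the drawn structures, the bonds that change, and the question asked; it had no geometry, no energy and no bond order. The reactant `[CH2:7]=[CH:4]/[CH:2]=[CH:3]\[C:6](=[CH2:9])c1ccc(C#N)cc1` carries three carbon-carbon double bonds in a row, with the cyano-bearing aryl ring attached at C6, an inner carbon of that chain. The two methylene ends are C7 and C9. In the product `N#Cc1ccc([C:6]2=[CH:3][CH:2]=[CH:4][CH2:7][CH2:9]2)cc1` these two atoms are joined, so a six-membered ring has closed. As drawn, C7-C9 forms. C7-C4, C2-C3 and C6-C9 each drop to a single bond, while C4-C2 and C3-C6 each rise to a double bond. The whole change reads `N#Cc1ccc([C:6](/[CH:3]=[CH:2]\[CH:4]=[CH2:7])=[CH2:9])cc1>>N#Cc1ccc([C:6]2=[CH:3][CH:2]=[CH:4][CH2:7][CH2:9]2)cc1`.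

From this the forecaster reasoned that the ring closure would be a pericyclic event of six electrons. It reasoned that the cis arrangement at the middle double bond should let the two methylene ends approach each other with no isomerisation beforehand. The aryl group was thought to matter little for the barrier, since the forecaster judged that it stands away from the reacting ends. The forecaster argued that some conjugation between aryl ring and triene could be lost on the way, which might add marginally to the barrier. For the new bond, the forecaster expected a long separation at the saddle point. As to the position on the path, the forecaster pictured an electronic reorganisation spread over all six carbons and therefore guessed a central transition state.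

The geometry comes first. The optimised saddle point has C7-C9 at 2.27 Å at the transition state, against C7-C9 at 1.53 Å at the product end of the path. On this distance, the blind forecast of 2.20 Å for C7-C9 at the transition state came out 0.07 Å too short, which counts as a hit.

How far have the bonds come at that point? Here by bond order is meant the Wiberg bond order in the IAO basis, by charge the IAO charge, at B3LYP-D3(BJ)/def2-SVP. The closing contact appears as C7-C9 with a bond order of 0.41 at the transition state, and C7-C9 has covered 41% of the way to its product bond order. For the three bonds that start out as double bonds, the calculation finds C7-C4 with a bond order of 1.50, C2-C3 with a bond order of 1.47 and C6-C9 with a bond order of 1.43. The two bonds that start out as single bonds stand as C4-C2 with a bond order of 1.40 and C3-C6 with a bond order of 1.34. Along the path itself, the path has a single stage. Regarding the place of the saddle point between the two ends, the blind forecast that the transition state would be central holds: the transition state is central.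

The charges on the two methylene ends can be followed as well. C7 enters as C7 with a charge of -0.27 e at the reactant end of the path and is found as C7 with a charge of -0.26 e at the transition state. Its partner is C9 with a charge of -0.27 e at the reactant end of the path and then C9 with a charge of -0.27 e at the transition state.

What remains is the energy. For everything below, barriers are counted from the reactant at its lowest located minimum; unless something else is named they are given in electronic energy, in the gas phase, at ωB97M-V/def2-TZVP//B3LYP-D3(BJ)/def2-SVP. The ring closure comes with a -22.9 kcal/mol reaction energy in electronic energy between the separate, relaxed molecules of the two sides at ωB97M-V/def2-TZVP//B3LYP-D3(BJ)/def2-SVP in the gas phase. Two continuum media were tried on the climb. For the first, going from the gas phase to the SMD (solvation model based on density) continuum model of toluene at B3LYP-D3(BJ)/def2-SVP, in electronic energy, lowers the barrier, counted from the reactant at its lowest located minimum, by 1.1 kcal/mol. For the second, going from the gas phase to the SMD (solvation model based on density) continuum model of acetonitrile at B3LYP-D3(BJ)/def2-SVP, in electronic energy, lowers the barrier, counted from the reactant at its lowest located minimum, by 1.2 kcal/mol. The functional used for the geometry yields a barrier of 23.8 kcal/mol in electronic energy above the reactant at its lowest located minimum at B3LYP-D3(BJ)/def2-SVP in the gas phase. The reference treatment arrives at a barrier of 27.0 kcal/mol in electronic energy above the reactant at its lowest located minimum at ωB97M-V/def2-TZVP//B3LYP-D3(BJ)/def2-SVP in the gas phase. The blind forecast of 30.0 kcal/mol for the barrier in electronic energy above the reactant at its lowest located minimum at ωB97M-V/def2-TZVP//B3LYP-D3(BJ)/def2-SVP in the gas phase came out 3.0 kcal/mol too high.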